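`C=C/[CH:7]=[N+:3](/C)[O-:5].C[C:2](C)=[CH:1][N+](=O)[O-]`

What does putting an acetyl group in place of the vinyl group on C7 do to the barrier of this cycloaddition, and what differs at the transition state?

In the vinyl nitrone `C=C/[CH:7]=[N+:3](/C)[O-:5]` the vinyl group sits on C7, which carries the double bond to N3, and N3 bears a methyl group and O5. The acetyl nitrone `CC(=O)/[CH:7]=[N+:3](/C)[O-:5]` has an acetyl group in the same place and is otherwise drawn alike. The partner in both members is `C[C:2](C)=[CH:1][N+](=O)[O-]`, with the nitro group on C1 and two methyl groups on C2. In the reaction `C=C/[CH:7]=[N+:3](/C)[O-:5].C[C:2](C)=[CH:1][N+](=O)[O-]>>C=C[C@@H:7]1[N:3](C)[O:5][C:2](C)(C)[C@@H:1]1[N+](=O)[O-]` two bonds form, C7-C1 and O5-C2, and a ring of five atoms closes. The varied group stands on C7, an atom that gains a bond.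

From the structures one would expect the acetyl group to pull density out of the carbon-nitrogen-oxygen unit and to make O5 a poorer nucleophile toward C2. The forecaster reasoned that the acetyl group would also destabilize the iminium-like charge developing on C7. The vinyl group should act as a mild donor and support cationic character on C7. The forecaster concluded that the vinyl member would have the lower barrier, and that the gap would be clear because the contrast between the groups would be a genuine electronic one.

The level is ωB97M-V/def2-TZVP//B3LYP-D3(BJ)/def2-SVP in the gas phase, the energies are given in electronic energy and a barrier is counted from the separated molecules, unless something else is named. Concerning the order of the members, the blind forecast that the vinyl member would have the lower barrier holds: the barrier in electronic energy above the separated molecules at ωB97M-V/def2-TZVP//B3LYP-D3(BJ)/def2-SVP in the gas phase for the acetyl member, 14.1 kcal/mol, is higher than that for the vinyl member, 9.6 kcal/mol. For the size of the gap, the blind forecast of 2.5 kcal/mol for the gap by which the vinyl member would lie below the other, both barriers taken in electronic energy above the separated molecules at ωB97M-V/def2-TZVP//B3LYP-D3(BJ)/def2-SVP in the gas phase, came out 2.0 kcal/mol too small, which counts as a hit. For the exchange on C7, the calculation states that the barrier in electronic energy above the separated molecules at ωB97M-V/def2-TZVP//B3LYP-D3(BJ)/def2-SVP in the gas phase of the vinyl member lies 4.5 kcal/mol below that of the acetyl member.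

Next come the two transition states. The reacting atoms form a ring of five atoms in each, the arrangement is exo in both, and the carbonyl group of the acetyl member is s-cis, its oxygen on the same side of its bond to C7 as the double bond C7-N3. By bond order is meant the Wiberg bond order in the IAO basis, by charge the IAO charge, at B3LYP-D3(BJ)/def2-SVP. For the two forming bonds and the alkene carbons, the two members are about the same in the share of its change in bond order that C7-C1 has made, the share of its change in bond order that O5-C2 has made, the charge on C1 and the charge on C2, all at the transition state. In the vinyl member's own structure, at the transition state of the vinyl member, C7-C1 is less advanced than O5-C2. Along the path, the transition state is central in both members.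

What remains is the charge on the two ends of the nitrone unit. On C7, the atom that bears the group, the charge on C7 at the transition state of the vinyl member, 0.00 e, is more positive than that at the transition state of the acetyl member, -0.08 e. At O5, the other end of the same unit, the charge on O5 at the transition state of the acetyl member, -0.37 e, is more positive than that at the transition state of the vinyl member, -0.40 e.

The step ends in the five-membered ring of `C=C[C@H]1[C@@H]([N+](=O)[O-])C(C)(C)ON1C` and `CC(=O)[C@@H]1[C@H]([N+](=O)[O-])C(C)(C)ON1C`, and the reaction energy in electronic energy between the separate, relaxed molecules of the two sides at ωB97M-V/def2-TZVP//B3LYP-D3(BJ)/def2-SVP in the gas phase for the vinyl member, -31.0 kcal/mol, is higher than that for the acetyl member, -32.1 kcal/mol. For comparison, the barrier in electronic energy above the separated molecules at B3LYP-D3(BJ)/def2-SVP in the gas phase for the vinyl member, 6.2 kcal/mol, is lower than that for the acetyl member, 9.2 kcal/mol.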